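In `CC(=O)[C:2]#[N+:7][N-:6]C.C1C[C:4](=[O:5])C1>>CC(=O)[C:2]1=[N:7][N:6](C)[C:4]2(CCC2)[O:5]1`, an acetyl group sits on C2 and a methyl group on N6, while two ring methylene groups sit next to C4. The step drawn here, read from left to right, is a 1,3-dipolar cycloaddition of a nitrile imine to a carbonyl group. The nitrile imine holds three reacting atoms in a chain: C2, N7 and N6. C2 is joined to N7 by a triple bond and N7 to N6 by a single bond. N7 carries a formal positive charge, N6 carries a formal negative charge, and none of the three atoms bears a hydrogen. The carbonyl carbon of the acetyl group is bonded directly to C2, and the oxygen of that group takes part in none of the bond changes. The partner, cyclobutanone, is a four-membered carbocycle with no formal charge. C4 is its carbonyl carbon, double-bonded to O5, and a third methylene group links the two methylene groups attached to C4. Two bonds form: C2-O5 joins the acetyl-bearing end of the chain to the carbonyl oxygen, and N6-C4 joins the methyl-bearing end to the carbonyl carbon. In the same step, C2-N7 drops to a double bond and O5-C4 drops to a single bond. N6-N7 is drawn as a single bond on both sides of the reaction. The product carries no formal charge and contains a new five-membered ring of C2, N7, N6, C4 and O5. In this ring, C2 keeps the acetyl group, N6 keeps the methyl group, and C4 is a spiro centre shared with the intact four-membered ring. Counted from the separated molecules; in this class two molecules meet at the saddle point; all at B3LYP-D3(BJ)/def2-SVP in the gas phase, the geometries and harmonic frequencies too. Vibrations keep half a quantum each even at absolute zero: the zero-point energy; its change on the way to the saddle point goes into the barrier. This reaction's barrier: 2.8 kcal/mol in electronic energy, 4.1 kcal/mol with zero-point energy; the correction is +1.3 kcal/mol. Four in five of 39 counted reactions of the class show a correction from +0.8 kcal/mol to +1.9 kcal/mol, median +1.4 kcal/mol. A margin of 0.6 kcal/mol around the electronic barrier plus 1.4 kcal/mol took in at least four in five of these reactions: keep it for a further reaction. Here: 2.8 kcal/mol plus 1.4 kcal/mol makes 4.2 kcal/mol, against 4.1 kcal/mol computed: 0.1 kcal/mol apart, inside the margin.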